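Start with the groups on the reacting atoms in `COC[C:5]#[N+:3][S-:1].CCS(=O)(=O)[C:6]#[N:4]>>CCS(=O)(=O)[c:6]1[s:1][n:3][c:5](COC)[n:4]1`. What does C5 carry? A methoxymethyl group, joined through its methylene carbon, and C5 is triple-bonded to N3. What does C6 carry? An ethylsulfonyl group, joined through the sulfonyl sulfur, and C6 is triple-bonded to N4. The step drawn here, read from left to right, is a 1,3-dipolar cycloaddition of a nitrile sulfide to a cyano group. You can now name the two molecules on the left. The nitrile sulfide `COC[C:5]#[N+:3][S-:1]` is a chain of C5, N3 and S1, with a formal positive charge on N3 and a formal negative charge on S1. Its partner `CCS(=O)(=O)[C:6]#[N:4]` is ethylsulfonyl cyanide, and its cyano group is C6 and N4. On the right stands one molecule, `CCS(=O)(=O)[c:6]1[n:4][c:5](COC)[n:3][s:1]1`, a thiadiazole, a ring of five atoms with no formal charge. Which bonds are new? You have two: C5-N4 forms and S1-C6 forms. Which are gone? The triple bonds C5-N3 and N4-C6 of the drawing are gone as triple bonds, and each atom pair stands in the ring as a ring bond. Where does each carbon end up? C5 stands between N3 and N4, and C6 between N4 and S1. The ring sulfur is S1, and the sulfonyl sulfur stands outside the ring. The comparison is of electronic energies in the gas phase; one set of geometries, optimised at B3LYP-D3(BJ)/def2-SVP, serves both levels; reaction energies are differences between the separate, relaxed molecules of the two sides. At B3LYP-D3(BJ)/def2-SVP this step's reaction energy is -62.6 kcal/mol; at ωB97M-V/def2-TZVP it is -66.6 kcal/mol, a shift of -4.0 kcal/mol. Among the 68 steps counted for this class, the median shift is -6.1 kcal/mol, with eight of ten between -7.8 kcal/mol and -3.8 kcal/mol; this step, not one of those counted, lies inside that span. For a further step in this class, take 6.1 kcal/mol off its reaction energy at B3LYP-D3(BJ)/def2-SVP to estimate the one at ωB97M-V/def2-TZVP, give or take 2.3 kcal/mol, that span's farthest reach from its median; it is the shift's spread that the margin measures: how near either level comes to the true value is another matter. For this step the rule yields -62.6 kcal/mol less 6.1 kcal/mol, that is -68.7 kcal/mol; the calculation at ωB97M-V/def2-TZVP has -66.6 kcal/mol, a gap of 2.1 kcal/mol, inside the margin; the rule aside, 4.0 kcal/mol separates the value at B3LYP-D3(BJ)/def2-SVP from the value at ωB97M-V/def2-TZVP.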